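A: On seeing the structures, the forecaster thought of a four-electron ring closure. The open chain `[CH2:9]=[CH:1]/[C:8](O)=[N:6]/C` runs N6, C8, C1, C9, and the product `CN1CC=C1O` is a ring of four atoms.

B: What can be read off the drawings alone?

A: The C9-N6 bond forms, and that closes the ring. C1-C9 drops to a single bond. C8-C1 rises to a double bond. C8-N6 drops to a single bond. The hydroxyl group stays on C8 and the methyl group stays on N6.

B: How did the forecaster get from there to a barrier?

A: The forecaster reasoned that a small ring with a double bond inside it should lie above the open chain in energy. It reasoned that the barrier would then have to exceed that reaction energy. The forecaster thought that the hydroxyl group on C8 would steady the open conjugated chain, so that giving up the conjugation should cost extra. It thought the nitrogen terminus might ease the twisting somewhat, but expected that relief to fall short of the ring's cost.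

B: And the look of the transition state?

A: The forecaster argued that an energy-consuming step should have a late transition state. It pictured a ring close to finished, and it expected a short distance between C9 and N6 there.

B: Then the geometry of the calculation. Where does the new bond stand at the saddle point?

A: The calculation gives C9-N6 measuring 2.02 Å at the transition state, against C9-N6 measuring 1.50 Å at the product end of the path.

B: How are bond orders defined here?

A: For that, the charges are IAO charges and the bond orders are of Wiberg's kind, in the IAO basis, at B3LYP-D3(BJ)/def2-SVP. The calculation gives a C9-N6 bond order of 0.56 at the transition state, and C9-N6 stands at 55% of its change in bond order.

B: And the three bonds of the chain?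

A: The calculation gives a C1-C9 bond order of 1.34, a C8-C1 bond order of 1.38 and a C8-N6 bond order of 1.39. As for the course of the path, the path has a single stage.

B: Now the energies. What is the convention?

A: Throughout, energies are given in electronic energy at ωB97M-V/def2-TZVP//B3LYP-D3(BJ)/def2-SVP in the gas phase, unless something else is named, and a barrier is counted from the minimum at the reactant end of the path. For the closure the calculation gives a reaction energy of 19.9 kcal/mol in electronic energy between the minima at the two ends of the path at ωB97M-V/def2-TZVP//B3LYP-D3(BJ)/def2-SVP in the gas phase.

B: How high is the climb?

A: The calculation gives a barrier of 49.5 kcal/mol in electronic energy above the minimum at the reactant end of the path at ωB97M-V/def2-TZVP//B3LYP-D3(BJ)/def2-SVP in the gas phase.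

B: Then the verdicts, one by one. The distance?

A: On the distance, the blind forecast of 2.15 Å for C9-N6 at the transition state came out 0.13 Å too long, which counts as a hit.

B: The place of the transition state on the path?

A: On that point, the blind forecast that the transition state would be late does not hold: this is a central transition state.

B: And the height?

A: On the height, the blind forecast of 43.0 kcal/mol for the barrier in electronic energy above the minimum at the reactant end of the path at ωB97M-V/def2-TZVP//B3LYP-D3(BJ)/def2-SVP in the gas phase came out 6.5 kcal/mol too low.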